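`O=[N+]([O-])/[CH:4]=[CH:2]/[CH:5]=[CH2:8].c1coc(C[CH:1]=[O:6])c1`

The ring in which the bonds change has six atoms at the saddle point, C4, C2, C5, C8, O6 and C1, and we write the step that builds it on the board: `O=[N+]([O-])/[CH:4]=[CH:2]/[CH:5]=[CH2:8].c1coc(C[CH:1]=[O:6])c1>>O=[N+]([O-])[C@@H:4]1[CH:2]=[CH:5][CH2:8][O:6][C@@H:1]1Cc1ccco1`.

The step drawn here, read from left to right, is a hetero-Diels-Alder reaction of a diene with a heterodienophile.

Let us read the drawing slowly. In `[CH2:8]=[CH:5]/[CH:2]=[CH:4]/[N+](=O)[O-]` the nitro group stands on C4, and the chain runs on through C2 and C5 to the methylene end C8. In `[O:6]=[CH:1]Cc1ccco1` the carbonyl pair is C1 and O6, and a furan ring hangs from C1 on a methylene link. The new ring needs two bonds: C4-C1 forms and C8-O6 forms. On the same drawing, C4-C2 drops to a single bond, C5-C8 drops to a single bond, C1-O6 drops to a single bond, and C2-C5 rises to a double bond. The shape at the saddle point is endo.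

We locate the saddle point and the minima on both sides at B3LYP-D3(BJ)/def2-SVP, and every other level we ask about is a single point on those geometries. So we have three questions for the board. How high is the barrier on those geometries? What does each other level do to that number? And where does the product lie at each level?

For all that comes next, unless the sentence names something else, read every energy as electronic energy at B3LYP-D3(BJ)/def2-SVP in the gas phase and every barrier as measured from the separated molecules. Let us take the shifts before the barriers themselves.

We hold on to the name of our functional for the opening comparison, and from B3LYP-D3(BJ)/def2-SVP to B3LYP/6-31G(d)//B3LYP-D3(BJ)/def2-SVP the barrier, counted from the separated molecules, rises by 11.7 kcal/mol; both barriers are in electronic energy in the gas phase. Keeping the basis set of our own level and changing the functional, from B3LYP-D3(BJ)/def2-SVP to PBE0-D3(BJ)/def2-SVP//B3LYP-D3(BJ)/def2-SVP the barrier, counted from the separated molecules, falls by 1.7 kcal/mol; both barriers are in electronic energy in the gas phase. Now we leave that basis set, and from B3LYP-D3(BJ)/def2-SVP to M06-2X/6-311+G(d,p)//B3LYP-D3(BJ)/def2-SVP the barrier, counted from the separated molecules, rises by 4.0 kcal/mol; both barriers are in electronic energy in the gas phase. With a further functional and a further basis set, from B3LYP-D3(BJ)/def2-SVP to ωB97M-V/def2-TZVP//B3LYP-D3(BJ)/def2-SVP the barrier, counted from the separated molecules, rises by 6.2 kcal/mol; both barriers are in electronic energy in the gas phase.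

How high, then, is each barrier? The calculation starts us with a barrier that comes to 15.5 kcal/mol above the separated molecules, in electronic energy at B3LYP-D3(BJ)/def2-SVP in the gas phase. Next to it we write a barrier that comes to 27.2 kcal/mol above the separated molecules, in electronic energy at B3LYP/6-31G(d)//B3LYP-D3(BJ)/def2-SVP in the gas phase. Then comes a barrier that comes to 13.8 kcal/mol above the separated molecules, in electronic energy at PBE0-D3(BJ)/def2-SVP//B3LYP-D3(BJ)/def2-SVP in the gas phase. Beside those stands a barrier that comes to 19.5 kcal/mol above the separated molecules, in electronic energy at M06-2X/6-311+G(d,p)//B3LYP-D3(BJ)/def2-SVP in the gas phase. The row ends with a barrier that comes to 21.7 kcal/mol above the separated molecules, in electronic energy at ωB97M-V/def2-TZVP//B3LYP-D3(BJ)/def2-SVP in the gas phase.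

Now the other end of the path, the product `O=[N+]([O-])[C@@H]1C=CCO[C@@H]1Cc1ccco1` set against the two separate reactants. For the step as drawn we start with a reaction energy that comes to -27.2 kcal/mol between the separate, relaxed molecules of the two sides, in electronic energy at B3LYP-D3(BJ)/def2-SVP in the gas phase. Next to it we write a reaction energy that comes to -17.8 kcal/mol between the separate, relaxed molecules of the two sides, in electronic energy at B3LYP/6-31G(d)//B3LYP-D3(BJ)/def2-SVP in the gas phase. Then comes a reaction energy that comes to -35.4 kcal/mol between the separate, relaxed molecules of the two sides, in electronic energy at PBE0-D3(BJ)/def2-SVP//B3LYP-D3(BJ)/def2-SVP in the gas phase. Beside those stands a reaction energy that comes to -30.5 kcal/mol between the separate, relaxed molecules of the two sides, in electronic energy at M06-2X/6-311+G(d,p)//B3LYP-D3(BJ)/def2-SVP in the gas phase. The row ends with a reaction energy that comes to -28.7 kcal/mol between the separate, relaxed molecules of the two sides, in electronic energy at ωB97M-V/def2-TZVP//B3LYP-D3(BJ)/def2-SVP in the gas phase.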